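The forecaster saw the two structures, the bonds that change, the level and the medium. It saw no number from the calculation. So I start where it started, with the drawn molecules, and I take them one at a time. Partner A is `[CH4:6]`, which bears H6 and C6, and partner B is `[H]/[N:1]=[CH:9]/[C:2](C)=[CH:4]/N`, which bears N1, C2, C4 and C9.

Partner A is methane, the simplest case there is. Partner B is an open chain. N1 is doubly bonded to C9, C9 is joined to C2, and C2 is doubly bonded to C4. C2 carries a methyl group. C4 carries an amino group.

Now I read off the changes. C6-H6 breaks. H6 lands on N1, so N1-H6 forms. C6 joins C4, so C6-C4 forms. That makes two bonds formed and one broken. The chain then reorganises. C9-N1 drops to a single bond. C9-C2 rises to a double bond. C2-C4 drops to a single bond. The reacting atoms form a ring of six atoms: H6, C6, C4, C2, C9 and N1. I am settled on that picture.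

Next comes the forecaster's reasoning. The forecaster judged methane the worst possible partner for this transfer. It reasoned that the carbon-hydrogen bond was strong. It argued that the methyl group could stabilize nothing at C6. The forecaster concluded that breaking that bond would dominate the barrier. It expected a late transition state because that bond was so strong. The forecaster pictured C6-H6 stretched well beyond normal and C6-C4 already fairly short.

I stop there and turn to the calculation. What follows is electronic energy at ωB97M-V/def2-TZVP on geometries from B3LYP-D3(BJ)/def2-SVP in the gas phase wherever nothing else is named, with each barrier counted from the complex of the two partners. Now the height of the climb. Keeping the structures of the saddle point and of the minima on both sides as B3LYP-D3(BJ)/def2-SVP gave them, the barrier in electronic energy above the complex of the two partners in the gas phase is 43.0 kcal/mol at B3LYP-D3(BJ)/def2-SVP, 47.1 kcal/mol at M06-2X/def2-TZVP and 48.0 kcal/mol at ωB97M-V/def2-TZVP. The blind forecast of 55.0 kcal/mol for the barrier in electronic energy above the complex of the two partners at ωB97M-V/def2-TZVP//B3LYP-D3(BJ)/def2-SVP in the gas phase was 7.0 kcal/mol too high.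

What does the climb cost each molecule? The electronic distortion energy of partner A at B3LYP-D3(BJ)/def2-SVP in the gas phase, 53.9 kcal/mol, is larger than that of partner B, 18.7 kcal/mol. Against that stands an electronic interaction energy of -30.2 kcal/mol between the two distorted partners at the transition state at B3LYP-D3(BJ)/def2-SVP in the gas phase. I look at the frontier orbitals next. The gap from the HOMO of partner A to the LUMO of partner B at B3LYP-D3(BJ)/def2-SVP, 10.2 eV, is larger than the gap from the HOMO of partner B to the LUMO of partner A at B3LYP-D3(BJ)/def2-SVP, 7.2 eV. The step as a whole comes out at a reaction energy in electronic energy between the minima at the two ends of the path at ωB97M-V/def2-TZVP//B3LYP-D3(BJ)/def2-SVP in the gas phase that comes to -7.4 kcal/mol.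

Now the lengths, one bond at a time. I take the breaking bond. The stretch starts from C6-H6 measuring 1.10 Å at the reactant end of the path. Then comes C6-H6 measuring 1.63 Å at the transition state. The forecast of 1.45 Å for C6-H6 was 0.18 Å too short.

Now the new carbon-carbon bond. The finished bond shows C6-C4 measuring 1.54 Å at the product end of the path. Then I go back along the path to C6-C4 measuring 2.41 Å at the transition state. The forecast of 2.10 Å for C6-C4 was 0.31 Å too short.

One more question remains: the look of the saddle point. By bond order is meant the Wiberg bond order in the IAO basis, at B3LYP-D3(BJ)/def2-SVP. How far has each bond come? C6-H6 has covered 71% of the way to its product bond order at the transition state. N1-H6 has covered 68% of the way to its product bond order. C6-C4 has covered 33% of the way to its product bond order. Along the chain I find a bond order of 1.38 for C9-N1, a bond order of 1.45 for C9-C2 and a bond order of 1.29 for C2-C4. Now I put the three forming and breaking bonds on one scale. The three forming and breaking bonds have made 57% of their change in bond order on average. The blind forecast that the transition state would be late does not hold: the transition state is central.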